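Which bonds between the labelled atoms have to be made and broken in `[CH2:2]=[CH:5][CH:7]=[CH2:9].CC(C)[CH:3]=[O:8]>>CC(C)[C@H:3]1[CH2:2][CH:5]=[CH:7][CH2:9][O:8]1`, and what sits at the reacting atoms? As drawn, from left to right, this step is a hetero-Diels-Alder reaction of a diene with a heterodienophile. Two bonds have to be made, C2-C3 and C9-O8, and no bond breaks outright. The other changes are changes of order among the drawn bonds: C2-C5 drops to a single bond, C7-C9 drops to a single bond, C3-O8 drops to a single bond, and C5-C7 rises to a double bond.

The diene `[CH2:2]=[CH:5][CH:7]=[CH2:9]` is an open chain of four carbons and carries no substituent. C2 and C9 are its methylene ends, and the inner carbons C5 and C7 each bear one hydrogen. The two methylene ends are alike as drawn, so joining the carbonyl carbon to either one gives the same connectivity. The aldehyde `CC(C)[CH:3]=[O:8]` supplies C3 and O8. C3 is the carbonyl carbon and bears one hydrogen and an isopropyl group. O8 is the carbonyl oxygen, with C3 as its only neighbour. None of the bonds inside the isopropyl group stands among those that change.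

The product `CC(C)[C@H:3]1[CH2:2][CH:5]=[CH:7][CH2:9][O:8]1` contains a new six-membered ring of five carbons and one oxygen, closed by C2-C3 and C9-O8, with its double bond at C5-C7. C3 bears the isopropyl group, one hydrogen, C2 and O8, and is drawn with one defined configuration. O8 is an ether oxygen between C3 and C9.

Both barriers are electronic energies in the gas phase, counted from the separated molecules, on geometries from B3LYP-D3(BJ)/def2-SVP. Between B3LYP-D3(BJ)/def2-SVP and ωB97M-V/def2-TZVP this step's barrier moves by +4.9 kcal/mol: from 21.7 kcal/mol to 26.6 kcal/mol. Eight of ten of the 638 steps of its class computed alike show a move between +1.3 kcal/mol and +9.4 kcal/mol, with a median of +5.2 kcal/mol: this step lies inside that span. The barrier at B3LYP-D3(BJ)/def2-SVP with the class's median added came within 4.2 kcal/mol of the barrier at ωB97M-V/def2-TZVP in eight of ten or more of these steps: allow for as much on a next step of the class. For this step the sum is 26.9 kcal/mol and the barrier at ωB97M-V/def2-TZVP 26.6 kcal/mol: 0.3 kcal/mol apart, within the allowance.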